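`Fc1cc(F)cc([C:1]([CH:8]=[C:7]=[O:6])=[O:4])c1.CO[C:5]#[CH:10]`

Two bonds have to be made, O4-C5 and C7-C10, in the reaction `Fc1cc(F)cc([C:1]([CH:8]=[C:7]=[O:6])=[O:4])c1.CO[C:5]#[CH:10]>>CO[c:5]1[o:4][c:1](-c2cc(F)cc(F)c2)[cH:8][c:7](=[O:6])[cH:10]1`. As drawn, from left to right, this step is a [4+2] cycloaddition of an alpha-oxoketene with an alkyne to a 4H-pyran-4-one. No bond has to be broken outright. On the left stand two molecules. One is the alpha-oxoketene, a chain of O4, C1, C8, C7 and O6: C1 is a ketone carbon, double-bonded to O4 and attached to an aryl ring, a phenyl ring with fluorine at both meta positions; C8 carries one hydrogen and joins C1 to C7; C7 is the ketene carbon, double-bonded both to C8 and to O6. The other molecule is the alkyne, methoxyacetylene: C5 carries the methoxy group through its oxygen, and C10 is the terminal carbon, with one hydrogen. On the right stands a single molecule, a six-membered ring made up of O4, C1, C8, C7, C10 and C5. The ketone oxygen O4 is now the ring oxygen, and C7 is now the ring carbonyl carbon, with O6 outside the ring. O4-C1 drops to a single bond and C8-C7 drops to a single bond, while C1-C8 rises to a double bond. C5-C10, a triple bond in the alkyne, is a double bond in the ring. The new bond at C5 puts two oxygens on that carbon, the ring oxygen O4 and the methoxy oxygen. All energies are electronic energies in the gas phase; by reaction energy is meant the difference between the separate, relaxed molecules of the two sides; one set of geometries, optimised at B3LYP-D3(BJ)/def2-SVP, serves both levels. From B3LYP-D3(BJ)/def2-SVP to ωB97M-V/def2-TZVP this step's reaction energy goes from -75.9 kcal/mol to -70.9 kcal/mol, a shift of +5.0 kcal/mol. Among the 277 steps counted for this class, the same change of level shifts the reaction energy by +6.0 kcal/mol in the median, by +4.5 kcal/mol to +7.2 kcal/mol in eight of ten; this step is among those counted and lies inside that span. Given a further step of the class, the estimate of the reaction energy at ωB97M-V/def2-TZVP is the value at B3LYP-D3(BJ)/def2-SVP plus 6.0 kcal/mol; the margin is 1.5 kcal/mol (how far the span above reaches from its median); the margin is on the shift between the two levels alone, not on how accurate either level is. On this step: -75.9 kcal/mol plus 6.0 kcal/mol gives -69.9 kcal/mol, where ωB97M-V/def2-TZVP gives -70.9 kcal/mol, a gap of 1.0 kcal/mol, inside the margin.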